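`C[Si](C)(C)CC[C@@:9]1([O:4]C)[N:6]=[N:7]1`

Two groups sit on the reacting carbon C9 of `C[Si](C)(C)CC[C@@:9]1([O:4]C)[N:6]=[N:7]1`: a methoxy group, bonded through O4, and a chain of two methylene carbons that ends at a silicon atom bearing three methyl groups. The silicon stands two carbons away from C9. C9 carries no hydrogen, and its two other bonds go to N6 and N7.

What do those two bonds make? C9, N6 and N7 form a three-membered ring, with N6-N7 drawn as a double bond inside it. C9 is the one carbon of this ring. Neither nitrogen bears a substituent, and both groups of the molecule stand on the same ring atom.

What does the step do to this molecule? As drawn, it is `C[Si](C)(C)CC[C@@:9]1([O:4]C)[N:6]=[N:7]1>>C[Si](C)(C)CC[C:9][O:4]C.[N:6]#[N:7]`.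

As drawn, from left to right, this step is a loss of dinitrogen from a diazirine to a carbene.

Which bonds change between the labelled atoms? The drawing shows two bonds broken in the same step, C9-N6 and C9-N7, and no bond formed between atoms that were apart. Both broken bonds belong to the ring. No bond at the silicon or within the chain is among those that change, and the methoxy group and the chain stay on C9.

What is new on each side of the arrow? N6 and N7 depart as `N#N`, a separate molecule in which they are joined by a triple bond and bear no other atom. The other product is `C[O:4][C:9]CC[Si](C)(C)C`, with the ring gone: C9 now bears two substituents, O4 of the methoxy group and the methylene carbon of the chain.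

In this class one molecule passes through the saddle point; level, geometries and harmonic frequencies: B3LYP-D3(BJ)/def2-SVP, gas phase; both barriers count from the reactant at its lowest located minimum. Added here is the change in zero-point energy, the energy that a molecule's vibrations keep even at absolute zero. The barrier goes from 28.6 kcal/mol in electronic energy to 26.7 kcal/mol with zero-point energy: by -1.9 kcal/mol. 53 reactions counted for the class: a median correction of -2.0 kcal/mol, four in five between -2.4 kcal/mol and -1.7 kcal/mol. For a further reaction of the class: its electronic barrier less 2.0 kcal/mol, margin 0.4 kcal/mol: enough in at least four of five counted reactions. 28.6 kcal/mol less 2.0 kcal/mol leaves 26.6 kcal/mol; computed: 26.7 kcal/mol; the gap, 0.1 kcal/mol, lies inside the margin.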